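Here is the drawing: `C/[CH:8]=[C:6](/C)N.[H]/N=[CH:5]\[NH:9]C>>[H]/N=[CH:5]\[C@:6](C)(N)[C@H:8](C)[NH:9]C`. The forecaster pictured one tight exchange across four atoms. I read the structures now. Partner A is `[H]/N=[CH:5]\[NH:9]C`, which bears C5 and N9, and partner B is `C/[CH:8]=[C:6](/C)N`, which bears C6 and C8. C5 carries N9 and the other nitrogen. N9 carries a methyl group. C6 carries an amino group and a methyl group. C8 carries a methyl group and a hydrogen. On the product side C5 is joined to C6, and N9 is joined to C8. C5-C6 forms. N9-C8 forms. N9-C5 breaks. C6-C8 drops to a single bond. That makes two bonds formed and one broken, all among four atoms.

The forecaster judged the exchange costly. It reasoned that no metal was there to relay electrons. It argued that the two forming bonds and the breaking bond could not all be well aligned at once. It thought the substituents would make matters worse. The forecaster reasoned that the amino group would make C8 the nucleophilic end of the double bond. That end would then have to bond to N9, which the forecaster also judged nucleophilic. C6 was thought to be electron-poor, and C5 was thought to be an electrophilic centre. The forecaster concluded that the polarities were mismatched. It expected no zwitterionic shortcut and a largely synchronous exchange. The forecaster expected the product to be little more stable than the separated partners. The transition state should then sit near the middle of the path. It guessed one figure for the barrier and one for each forming bond, with N9-C8 a little shorter than C5-C6.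

I turn to the calculation. I begin with the path. The path has a single stage.

My next question is the new carbon-carbon bond. The yardstick is C5-C6 measuring 1.54 Å at the product end of the path. The optimised structure has C5-C6 measuring 1.79 Å at the transition state. The forecast of 2.15 Å for C5-C6 came out 0.36 Å too long.

Now the new nitrogen-carbon bond. I take N9-C8 measuring 1.47 Å at the product end of the path as my reference. The calculation then gives N9-C8 measuring 2.02 Å at the transition state. The forecast of 2.05 Å for N9-C8 came out 0.03 Å too long, which counts as a hit.

The bond that breaks is N9-C5. I note N9-C5 measuring 1.37 Å at the reactant end of the path, and then N9-C5 measuring 1.56 Å at the transition state. I set the two nitrogen bonds side by side. N9-C8 at the transition state, 2.02 Å, is longer than N9-C5, 1.56 Å.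

Lengths are one measure of a bond. Bond orders are another. By bond order is meant the Wiberg bond order in the IAO basis, by charge the IAO charge, at B3LYP-D3(BJ)/def2-SVP. I read a C5-C6 bond order of 0.60 at the transition state, an N9-C8 bond order of 0.43 and an N9-C5 bond order of 0.82. The double bond of partner B stands at a C6-C8 bond order of 1.16.

How far has each bond come? C5-C6 has covered 63% of the way to its product bond order, N9-C8 has covered 43% of the way to its product bond order, and N9-C5 has covered 32% of the way to its product bond order. I compare them. C5-C6 is further along than N9-C8 at the transition state, and at the transition state, C5-C6 is further along than N9-C5. The sequence comes next. Along the path C5-C6 changes before N9-C5. The exchange is less synchronous than the forecaster expected.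

Now the position on the path. The three forming and breaking bonds have made 46% of their change in bond order on average at the transition state. The blind forecast that the transition state would be central holds: the transition state is central.

That leaves the cost. Unless something else is named, an energy here is an electronic energy at ωB97M-V/def2-TZVP on geometries from B3LYP-D3(BJ)/def2-SVP in the gas phase, and a barrier is counted from the separated molecules. I pull the two partners apart in my head and ask what each one pays. The electronic distortion energy of partner B at B3LYP-D3(BJ)/def2-SVP in the gas phase, 23.3 kcal/mol, is smaller than that of partner A, 36.1 kcal/mol. I write the whole account down once. The 36.1 kcal/mol of electronic energy to distort partner A, the 23.3 kcal/mol of electronic energy to distort partner B and the electronic interaction energy of 4.4 kcal/mol between them add up to the barrier of 63.8 kcal/mol in electronic energy above the separated molecules at B3LYP-D3(BJ)/def2-SVP in the gas phase.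

One more energy remains. The climb comes out as a barrier of 67.2 kcal/mol in electronic energy above the separated molecules at ωB97M-V/def2-TZVP//B3LYP-D3(BJ)/def2-SVP in the gas phase. The blind forecast of 49.0 kcal/mol for the barrier in electronic energy above the separated molecules at ωB97M-V/def2-TZVP//B3LYP-D3(BJ)/def2-SVP in the gas phase came out 18.2 kcal/mol too low.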